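The bonds that have to change in `C[C:7](=[CH2:9])[CH-:1][N+:3](c1cccc(Cl)c1)=[CH2:2]>>C[C:7]1=[CH:1][N:3](c2cccc(Cl)c2)[CH2:2][CH2:9]1` lie along one chain: C2-C9 forms between its two methylene ends, C7-C9 drops to a single bond, N3-C2 drops to a single bond, and C1-C7 rises to a double bond. The reactant is an open chain of five atoms, running C9, C7, C1, N3, C2, with a formal positive charge on N3 and a formal negative charge on C1. C9 and C2 are terminal methylene carbons: C9 is double-bonded to C7, and C2 is double-bonded to N3. C1 stands between C7 and N3 and bears one hydrogen. C7 carries a methyl group, and N3 carries a phenyl ring with a chlorine at the meta position. The product is a neutral ring of five atoms, one nitrogen and four carbons. In that ring C2 and C9 are neighbouring methylene carbons, and C1 bears its hydrogen on the new double bond to C7.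

For this reaction's class there is a card (the numbers of one class's reactions, counted together), made from 49 reactions that we computed ourselves; as drawn, each is a 1,5-electrocyclisation of a C-vinyl azomethine ylide; all of them start from an N-methyl azomethine ylide with a CH2 end and a 1-substituted vinyl group on its other carbon, or an azomethine ylide with a CH2 end and a prop-1-en-2-yl group on its other carbon and a carbon group on nitrogen. Energies are electronic energies at ωB97M-V/def2-TZVP//B3LYP-D3(BJ)/def2-SVP in the gas phase; a barrier counts from the minimum at the reactant end of the path. 8.8 kcal/mol is the card's median barrier, and 7.5 kcal/mol to 10.5 kcal/mol holds eight of ten of its barriers. With each member left out in turn, the median of the others misses its barrier by 1.0 kcal/mol on the mean and comes within two kcal/mol for 88% of them. Made without this reaction, the estimate is 8.8 kcal/mol. The barrier that the calculation finds for this reaction is 8.0 kcal/mol. Held against the range that eight in ten of the card's barriers fill, this barrier lies inside it. The estimate missed by 0.8 kcal/mol, too high; that is about as large as the card's mean error of 1.0 kcal/mol. At the saddle point, C2-C9 spans 2.43 Å to 2.54 Å over the card's middle eight tenths, is estimated at 2.50 Å and calculated at 2.52 Å.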